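`C[C@@:9]1([CH:2]=O)[CH:6]=[CH:7][CH:8]=[C:4]1CC#N>>C[C:9]1=[C:4](CC#N)[CH:8]=[CH:7][C@H:6]1[CH:2]=O`

`C[C@@:9]1([CH:2]=O)[CH:6]=[CH:7][CH:8]=[C:4]1Cl>>C[C:9]1=[C:4](Cl)[CH:8]=[CH:7][C@H:6]1[CH:2]=O`

The pair shown is made of two reactions of a single class: from left to right as drawn, a [1,5]-sigmatropic shift of an acyl group around a cyclopentadiene ring each time.

One group separates the two: the cyanomethyl member carries a cyanomethyl group on C4, and the chloro member has a chlorine atom there. On the left-hand side of each reaction stands a five-membered carbon ring, made of C9, C6, C7, C8 and C4, with double bonds between C6 and C7 and between C8 and C4. C9 is the ring carbon with no double bond, and it holds a methyl group and the formyl group through C2. On the right-hand side the formyl group is bonded to C6 through C2, and C9 keeps the methyl group. For both members, C2-C6 is the new bond and C2-C9 is lost. In the ring, C9-C4 rises to a double bond and C7-C8 rises to a double bond; C6-C7 drops to a single bond and C8-C4 drops to a single bond. The changed group stands on C4 on both sides, an atom with ring bonds of its own that change. C4 is next to C9, the carbon of the lost bond, and two bonds away from C6, the carbon of the new bond, through C9.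

A difference of 1.0 kcal/mol or less is too close to call; above that, the lower reaction energy is the more negative or less positive one; the same structures, those optimised at B3LYP-D3(BJ)/def2-SVP, are used at both levels; only the level changes; the reaction energies stay electronic and in the gas phase; a reaction energy is, for both members, the difference between the reactant and the product, each at its lowest located minimum, left-hand side subtracted from right-hand side.

The cyanomethyl member has a reaction energy of 0.1 kcal/mol at B3LYP-D3(BJ)/def2-SVP, the chloro member one of -1.4 kcal/mol; the two differ by 1.5 kcal/mol, with the chloro member the lower.

At ωB97M-V/def2-TZVP the cyanomethyl member shows a reaction energy of 0.2 kcal/mol, the chloro member one of -1.6 kcal/mol: the chloro member is lower in reaction energy by 1.8 kcal/mol.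

Subtracting the cyanomethyl member's reaction energy from the chloro member's gives the energy of a formal exchange: the chloro member's reaction forwards, the cyanomethyl member's backwards.

On going from B3LYP-D3(BJ)/def2-SVP to ωB97M-V/def2-TZVP the reaction energy of the cyanomethyl member shifts by +0.1 kcal/mol, the one of the chloro member by -0.2 kcal/mol; the difference between the two changes by 0.3 kcal/mol, from -1.5 kcal/mol to -1.8 kcal/mol.

Within the class (155 counted pairs from 129 reactions), one reaction energy shifts by 0.6 kcal/mol and a pair's difference by 0.3 kcal/mol (median sizes); in eight pairs out of ten the difference changes by 0.7 kcal/mol at most; of 78 pairs with a lower member at B3LYP-D3(BJ)/def2-SVP, that member is still the lower at ωB97M-V/def2-TZVP in 60, the other one in none, and the call is too close in 18; this pair is part of that count.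

In the case of one more pair from this class, the difference at ωB97M-V/def2-TZVP can be put equal to the one at B3LYP-D3(BJ)/def2-SVP, a rule that is off by 0.7 kcal/mol or less eight times out of ten; the ranking is kept in 60 of 78 ranked pairs; single reaction energies are shifted at least twice as much, 0.6 kcal/mol against 0.3 kcal/mol in the median; what is measured is the change of level, not the error of either level.

The rule, applied to this pair, misses by 0.3 kcal/mol, within the 0.7 kcal/mol allowed; the chloro member stays the lower member, at B3LYP-D3(BJ)/def2-SVP and at ωB97M-V/def2-TZVP.

How often such an estimate holds was counted on some computed cases of the class; for further cases it may hold less often.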